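`O=[CH:8][C@@:7]1(CO)[NH:1][CH2:6]1`

Let us start with what stands on the board. We have a three-membered ring of C6, C7 and N1. C7 carries two groups, the formyl carbon C8 and a hydroxymethyl group. C6 is a methylene, and N1 bears one hydrogen. The step as drawn is `O=[CH:8][C@@:7]1(CO)[NH:1][CH2:6]1>>[H]/[N:1]=[C:7](/CO)[CH2:6][CH:8]=O`.

Setting the two sides next to each other, we see C6-C8 form as a new bond, while C7-C8 breaks and C6-N1 breaks. C7-N1 rises to a double bond, and the ring is gone. So the formyl carbon moves from C7 to C6, the hydroxymethyl group stays on C7, and the nitrogen ends up as an imine nitrogen with its hydrogen still in place. Nothing leaves the molecule.

What did our forecaster make of this from the structures alone? The forecaster expected the ring bond C6-N1 to give way first. It reasoned that C6, a primary center, would need rescue by the migrating group. The forecaster pictured C8 leaning over toward C6 as C6-N1 lengthened, with C7-C8 breaking only once that bridge stood. The forecaster concluded that ring opening and migration would run out of step, and that the path would show two stages around a single transition state. The transition state should sit roughly midway. The forecaster mistakenly held that a formyl group should migrate poorly, though acyl groups generally migrate well to an electron-poor carbon; on that premise, and because a primary center should need support, it expected a high barrier.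

Two conventions come with the numbers. Unless something else is named, an energy here is an electronic energy at B3LYP-D3(BJ)/def2-SVP in the gas phase, and a barrier is counted from the minimum at the reactant end of the path. By bond order is meant the Wiberg bond order in the IAO basis, by charge the IAO charge.

We put our finger on C6-C8, C7-C8 and C6-N1 and walk along the path. 27% into the stretch of the path in which the bonds change, the electronic energy at B3LYP-D3(BJ)/def2-SVP in the gas phase stands at 55.1 kcal/mol above the minimum at the reactant end of the path; C6-C8 is 1.93 Å long (bond order 0.26), C7-C8 is 1.49 Å long (0.96), C6-N1 is 1.91 Å long (0.82).

Where does the transition state lie? The transition state comes at 55% of the stretch of the path in which the bonds change. The blind forecast that the transition state would be central holds: judged by how far the bond changes have come at the transition state, 51% on average (under 40% early, over 60% late), the transition state is central; the per cent of the stretch says where it lies on the way, which is another measure.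

How high is the top of the climb? The calculation gives a barrier in electronic energy above the minimum at the reactant end of the path at ωB97M-V/def2-TZVP//B3LYP-D3(BJ)/def2-SVP in the gas phase that comes to 79.5 kcal/mol. Right beside it stands a barrier in electronic energy above the minimum at the reactant end of the path at B3LYP-D3(BJ)/def2-SVP in the gas phase that comes to 79.8 kcal/mol. The blind forecast of 47.0 kcal/mol for the barrier in electronic energy above the minimum at the reactant end of the path at B3LYP-D3(BJ)/def2-SVP in the gas phase lies 32.8 kcal/mol under the calculated value.

Do the bonds change together or one after the other? The blind forecast that C6-N1 would change before C7-C8 along the path holds: along the path C7-C8 lags behind C6-N1. Along the path C6-C8 changes before C7-C8. Bond by bond, C6-C8 is half changed at 44% of the stretch of the path in which the bonds change; C6-N1 is half changed at 50% of that stretch; C7-C8 is half changed at 74% of that stretch. As to the shape of the path, the blind forecast that the path would run in two stages does not hold: the path has a single stage.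

On the other side of the transition state we read C6-C8, C7-C8 and C6-N1 again. 98% into the stretch of the path in which the bonds change, the electronic energy at B3LYP-D3(BJ)/def2-SVP in the gas phase stands at 28.4 kcal/mol above the minimum at the reactant end of the path; C6-C8 is 1.46 Å long (bond order 1.03), C7-C8 is 1.91 Å long (0.18), C6-N1 is 2.39 Å long (0.04). The point at 98% of that stretch is not the path's end: its energy stands 40.1 kcal/mol above the minimum at the product end of the path. We finish with a reaction energy in electronic energy between the minima at the two ends of the path at B3LYP-D3(BJ)/def2-SVP in the gas phase that comes to -11.7 kcal/mol.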